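`[CH2:3]1[N:1]([C@@H:5](CS1)C=O)[C:2](=[O:6])[C@H:4]1N(C(=O)OCc2ccccc2)CSC1`

Start at the carbonyl carbon C2, which holds O6 and the ring carbon C4, and cross to the ring nitrogen N1, which holds the methylene C3 and the methine C5. C3 is bonded to the ring sulfur, and C5 carries a formyl group. C4 sits in a second sulfur-containing ring, whose nitrogen carries a benzyl carbamate group. Here is the whole molecule, with those labels in place: `[CH2:3]1[N:1]([C@@H:5](CS1)C=O)[C:2](=[O:6])[C@H:4]1N(C(=O)OCc2ccccc2)CSC1`

The bond to watch is C2-N1. What kind of motion is this? What happens here is a turn around the carbon-nitrogen bond in a tertiary amide. What changes between the two ends? C3 and C5 trade places: C3 is on the side of O6 in the starting form, C5 in the final form. And where do the figures in this account come from? The origin of geometries and energies is OrbMol v2 (a neural network potential).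

Given only the drawing and the motion, the forecaster saw C3 beside O6 at the start, with the branched C5 facing the substituted C4, and thought that swapping them would relieve crowding. The forecaster weighed a weak donation from O6 into the formyl carbon, available only in the end form, against dipole repulsion between O6 and the formyl oxygen and against contacts between the rings that might help the start form in the gas phase, and settled on an end form only slightly lower. The barrier, the forecaster reasoned, came from losing the donation of the nitrogen lone pair into the carbonyl. Ring strain, the sulfur beta to N1 and the electron-withdrawing formyl group all seemed to the forecaster to weaken that donation, while the carbamate-bearing C4 appeared to make the carbonyl only modestly more demanding. With nothing around the molecule to favour its polar ground state, the forecaster placed the barrier below that of a simple amide. At the saddle point the forecaster pictured N1 pyramidalising and the axis stretching as it lost its partial double-bond character.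

Now turn to the calculated profile. Values are gas-phase electronic energy, measured from the first minimum. On its way across, the molecule passes a saddle point 13.3 kcal/mol above the start. The path was traced from a single starting conformer. How did the forecast stand on that climb? On the barrier the forecaster gave 15.5 kcal/mol, which is 2.2 kcal/mol too high. Where does the path end? The second minimum sits 4.0 kcal/mol below the first. The same profile holds a barrier of 17.3 kcal/mol for the way back. And the forecast for the end point? The guess for end minus start, -1.0 kcal/mol, ended up 3.0 kcal/mol too high.

Now follow the atoms along the path. What does the turning look like in the torsions? The torsion angle O6-C2-N1-C3 passes from about 5° through 74° at the top of the barrier to about 175°. The torsion angle O6-C2-N1-C5 runs from about -170° in the starting form to -51° at the top of the barrier and to about 25° in the final form. Where do the carbons on N1 stand at the crossing? At the top of the barrier C3 and C5 straddle the carbonyl plane and lean toward O6. What happens to the bond itself? C2-N1 goes from 1.36 Å in the starting form to 1.44 Å at the top of the barrier and to 1.37 Å in the final form. The forecast of 1.44 Å for the axis at the saddle point met the computed value. And the nitrogen? The total of the bond angles around N1 goes from 360° in the starting form to about 335° at the top of the barrier and to 355° in the final form. Do the other bonds of C2 take part? At the top of the barrier C2-O6 reads 1.20 Å; it is 1.21 Å in the starting form and 1.21 Å in the final form. At the top of the barrier C2-C4 comes to 1.52 Å; it is 1.53 Å in the starting form and 1.53 Å in the final form. What stands behind all these figures? The potential imitates ωB97M-V with def2-TZVPD. Is this the only way for C2-N1 to turn? Just one of the two paths over the top was computed.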